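What the forecaster could see were the drawn structures, the list of bonds that change, the level and the medium. It could see no number of the calculation. The reaction as drawn is `C[C:10]1=[C:1](C=O)[C@@H:7]2[O:4][C:5](=O)[C@@:9]1(C(F)(F)F)[CH:6]=[CH:11]2>>O=[C:5]=[O:4].C[c:10]1[c:9](C(F)(F)F)[cH:6][cH:11][cH:7][c:1]1C=O`. As drawn, from left to right, this step is a retro-Diels-Alder loss of carbon dioxide from the bicyclic adduct of a 2-pyrone and an alkyne.

What do the structures show? The bicyclic reactant holds a six-membered carbon ring made of C1, C10, C9, C6, C11 and C7. A bridge of two atoms, O4 and C5, spans C7 and C9, and C5 also carries a doubly bonded oxygen. C9 bears the trifluoromethyl group, C10 a methyl group and C1 the aldehyde group. The ring is drawn with two double bonds, C6-C11 and C10-C1. On the right of the arrow the same six carbons form a benzene ring, and O4 and C5 leave as carbon dioxide. So two bonds break, C9-C5 and C7-O4.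

Where should the transition state sit on the path? The forecaster reasoned that the loss of so stable a small molecule and the gain of the benzene ring would make the step strongly exothermic. It reasoned that such a step should have its transition state before the midpoint. The forecaster concluded that the transition state would be early.

How long should the two breaking bonds be at that point? The forecaster expected both to be only moderately stretched. It thought the carbon-oxygen bond the weaker and more polar of the two. It reasoned that O4 could carry negative charge as that bond went. The forecaster argued that the trifluoromethyl group on C9 should disfavour positive character at that carbon. It guessed a separate length for each bond.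

How high should the barrier be? The forecaster reasoned that reaching the benzene ring in one step would help the climb. It expected the aldehyde group and the trifluoromethyl group to do little to lower the barrier further. The forecaster guessed one figure for it in electronic energy.

How long are the two bonds in the calculation? The carbon-carbon bond starts from C9-C5 measuring 1.57 Å at the reactant end of the path and arrives at C9-C5 measuring 1.83 Å at the transition state. The forecast of 2.20 Å for C9-C5 is 0.37 Å longer than the calculated value. For the carbon-oxygen bond the computed path has C7-O4 measuring 1.46 Å at the reactant end of the path and then C7-O4 measuring 1.89 Å at the transition state. The forecast of 2.05 Å for C7-O4 is 0.16 Å longer than the calculated value.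

How far has the bonding changed at that point? Bond orders are Wiberg bond orders in the IAO basis and charges are IAO charges, at B3LYP-D3(BJ)/def2-SVP. In the departing bridge the calculation has a bond order of 1.43 for O4-C5 at the transition state. The two ring bonds drawn double stand at a bond order of 1.72 for C6-C11 and a bond order of 1.53 for C10-C1. Two of the ring bonds drawn single stand at a bond order of 1.09 for C9-C6 and a bond order of 1.10 for C9-C10, and the other two at a bond order of 1.16 for C11-C7 and a bond order of 1.15 for C7-C1. The bonds on their way out stand at a bond order of 0.57 for C9-C5 and a bond order of 0.46 for C7-O4. C9-C5 has made 34% of its change in bond order, and C7-O4 has made 49% of its change in bond order. The two breaking bonds have made 41% of their change in bond order on average. The blind forecast that the transition state would be early does not hold: this is a central transition state.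

How high is the climb, and what does the whole step release? Energies are given in electronic energy at ωB97M-V/def2-TZVP//B3LYP-D3(BJ)/def2-SVP in the gas phase, unless something else is named, and a barrier is counted from the reactant at its lowest located minimum. For the whole step the calculation gives a reaction energy in electronic energy between the separate, relaxed molecules of the two sides at ωB97M-V/def2-TZVP//B3LYP-D3(BJ)/def2-SVP in the gas phase that comes to -42.2 kcal/mol. The climb comes out as a barrier of 21.6 kcal/mol in electronic energy above the reactant at its lowest located minimum at ωB97M-V/def2-TZVP//B3LYP-D3(BJ)/def2-SVP in the gas phase. The blind forecast of 29.0 kcal/mol for the barrier in electronic energy above the reactant at its lowest located minimum at ωB97M-V/def2-TZVP//B3LYP-D3(BJ)/def2-SVP in the gas phase lies 7.4 kcal/mol over the calculated value.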